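Exam question: what is the barrier of the step `[N-:7]=[N+:3]=[O:2].CC(=O)N[C:6](C)=[CH2:5]>>CC(=O)N[C@@:6]1(C)[O:2][N:3]=[N:7][CH2:5]1`, and how does its number depend on what is counted?

In the alkene `[CH2:5]=[C:6](C)NC(C)=O`, C6 carries a methyl group and the nitrogen of the acetamide group, and C5 is the methylene end of the double bond C6-C5. In `[N-:7]=[N+:3]=[O:2]`, O2 and N7 stand at the two ends of a chain with N3 at its centre. The bonds O2-C6 and N7-C5 form, and a ring of five atoms closes. C6-C5 drops to a single bond, and so does O2-N3.

The step drawn here, read from left to right, is a 1,3-dipolar cycloaddition of nitrous oxide to an alkene.

The forecaster reasoned that nitrous oxide was very stable and weakly polarizable, and that bending it out of its linear shape would cost a good deal. It thought that barriers with unactivated alkenes would be high. The forecaster argued that the acetamide nitrogen would donate into the double bond and make C5 strongly nucleophilic. It judged that this help would stay moderate. The barrier should sit below that of a bare alkene and should stay above those of cycloadditions with good dipoles. For the reaction energy the forecaster reasoned that two new sigma bonds would outweigh the two lost pi bonds, and that the stability of nitrous oxide and the weak nitrogen-oxygen linkage would limit the gain. It expected a clearly but not hugely exothermic step.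

A figure needs its terms stated first: unless something else is named, an energy here is an electronic energy at ωB97M-V/def2-TZVP on geometries from B3LYP-D3(BJ)/def2-SVP in the gas phase and a barrier is counted from the complex of the two partners. On those terms the calculation gives a 32.5 kcal/mol barrier in electronic energy above the complex of the two partners at ωB97M-V/def2-TZVP//B3LYP-D3(BJ)/def2-SVP in the gas phase. The blind forecast of 24.0 kcal/mol for the barrier in electronic energy above the complex of the two partners at ωB97M-V/def2-TZVP//B3LYP-D3(BJ)/def2-SVP in the gas phase came out 8.5 kcal/mol too low.

The bare electronic energy is the starting point for the other kinds of energy. The first correction brings a 32.7 kcal/mol barrier in electronic energy with zero-point energy above the complex of the two partners at ωB97M-V/def2-TZVP//B3LYP-D3(BJ)/def2-SVP in the gas phase. Next stands a 31.6 kcal/mol barrier in enthalpy above the complex of the two partners at ωB97M-V/def2-TZVP//B3LYP-D3(BJ)/def2-SVP in the gas phase. The thermal treatment then arrives at a 35.0 kcal/mol barrier in free energy (harmonic, 1 atm) above the complex of the two partners at ωB97M-V/def2-TZVP//B3LYP-D3(BJ)/def2-SVP in the gas phase. The low modes, treated after Grimme, give a 34.2 kcal/mol barrier in free energy (low modes after Grimme, 1 atm) above the complex of the two partners at ωB97M-V/def2-TZVP//B3LYP-D3(BJ)/def2-SVP in the gas phase. The standard state of a free energy for dissolved species is the reference concentration at which each species is counted. For that state the calculation has a 35.0 kcal/mol barrier in free energy (harmonic, 1 M) above the complex of the two partners at ωB97M-V/def2-TZVP//B3LYP-D3(BJ)/def2-SVP in the gas phase, and beside it a 34.2 kcal/mol barrier in free energy (low modes after Grimme, 1 M) above the complex of the two partners at ωB97M-V/def2-TZVP//B3LYP-D3(BJ)/def2-SVP in the gas phase.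

Now the same geometries at other levels. The barrier in electronic energy above the complex of the two partners in the gas phase, always with the saddle point and the minima on both sides as optimised at B3LYP-D3(BJ)/def2-SVP, comes to 27.4 kcal/mol at B3LYP-D3(BJ)/def2-SVP, 32.9 kcal/mol at M06-2X/6-311+G(d,p), 35.4 kcal/mol at M06-2X/def2-TZVP and 32.5 kcal/mol at ωB97M-V/def2-TZVP. With B3LYP-D3(BJ)/def2-SVP as the reference, M06-2X/6-311+G(d,p)//B3LYP-D3(BJ)/def2-SVP gives a barrier, counted from the complex of the two partners, that is 5.5 kcal/mol higher, in electronic energy in the gas phase. Likewise, with B3LYP-D3(BJ)/def2-SVP as the reference, M06-2X/def2-TZVP//B3LYP-D3(BJ)/def2-SVP gives a barrier, counted from the complex of the two partners, that is 8.0 kcal/mol higher, in electronic energy in the gas phase.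

The path ends at the ring. The step has a reaction energy that comes to -8.8 kcal/mol in electronic energy between the minima at the two ends of the path at ωB97M-V/def2-TZVP//B3LYP-D3(BJ)/def2-SVP in the gas phase. The geometry's own level returns a reaction energy that comes to -1.7 kcal/mol in electronic energy between the minima at the two ends of the path at B3LYP-D3(BJ)/def2-SVP in the gas phase. The blind forecast of -21.0 kcal/mol for the reaction energy in electronic energy between the minima at the two ends of the path at ωB97M-V/def2-TZVP//B3LYP-D3(BJ)/def2-SVP in the gas phase came out 12.2 kcal/mol too low.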